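Question: which bonds change in this step of one molecule, and how far apart do two calculations of its barrier lie, for the step and for its class? As drawn in `[H]/N=[CH:6]/[C:5](=O)C[C:8](N)=[O:4]>>[H]/N=[CH:6]/[C:8]1(N)C[C:5](=O)[O:4]1`, the ketone carbon C5 stands between the imine carbon C6 and a methylene group, and that methylene group joins C5 to the amide carbon C8, which bears an amino group and the carbonyl oxygen O4. In this step, as in every member of its class, a carbon-carbon bond forms, a carbon-oxygen bond forms, a carbon-carbon bond breaks and a carbon-oxygen double bond becomes a single bond; the members are steps that start from one molecule, all from two public data sets and recomputed here. Membership goes by the changing bonds and by which of them share an atom, not by what else the molecule bears; the largest member has 10 non-hydrogen atoms. C6 carries one hydrogen and a double bond to a nitrogen that bears one hydrogen of its own. C5 carries a carbonyl oxygen of its own, which stands outside the reacting atoms. C8-C6 forms, joining the imine carbon to the amide carbon; C5-O4 forms, joining the ketone carbon to the amide oxygen; C5-C6 breaks, parting the imine carbon from the ketone carbon; and the C8-O4 double bond drops to a single bond. At the saddle point the reacting atoms C5, C6, C8 and O4 form a ring of four atoms. The product `[H]/N=[CH:6]/[C:8]1(N)C[C:5](=O)[O:4]1` holds a new four-membered lactone ring made of C8, O4, C5 and the methylene carbon. In it C8 now bears the amino group and the imine unit through C6, while C5 bears the carbonyl oxygen. Gas phase, electronic energies, barriers from the minimum at the reactant end of the path; the geometries come from B3LYP-D3(BJ)/def2-SVP. This step's barrier reads 93.7 kcal/mol at M06-2X/def2-TZVP and 92.7 kcal/mol at ωB97M-V/def2-TZVP, a move by -1.0 kcal/mol. That move has a median of +0.6 kcal/mol in its class (119 steps computed alike) and runs from -1.3 kcal/mol to +2.0 kcal/mol in eight of ten: this step lies inside that span. The class's median move, +0.6 kcal/mol, is smaller than the allowance, so it is the allowance that counts; take the barrier at M06-2X/def2-TZVP of a next step computed alike and add the median of its class; the barrier at ωB97M-V/def2-TZVP should lie within 1.9 kcal/mol of that: it held in eight of ten or more of these steps. Taken as it is, this step's barrier at M06-2X/def2-TZVP misses the one at ωB97M-V/def2-TZVP by 1.0 kcal/mol; once the median is added the distance is 1.6 kcal/mol (the sum: 94.3 kcal/mol): within the allowance; here the barrier at M06-2X/def2-TZVP taken as it is lies nearer than the sum. This step belongs to the 119 steps counted.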